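At the reactant end of the path, where no bond has yet begun to change, the molecule is `CC[C:9]1=[CH:5][CH:1]=[CH:7][C@H:8]1[Si:2](C)(C)C`; the other end of the path is `CC[C:9]1=[CH:8][C@H:7]([Si:2](C)(C)C)[CH:1]=[CH:5]1`. As drawn, from left to right, this step is a [1,5]-sigmatropic shift of a silyl group around a cyclopentadiene ring.

Reactant and product are isomers, and each holds a ring of five carbon atoms. In the reactant, the ring runs from C8 through C9, C5, C1 and C7 and back to C8. Its two double bonds are C5-C9 and C7-C1, and the single bond C1-C5 joins them. C8 is the one ring atom that belongs to neither double bond. It carries a hydrogen and a trimethylsilyl group, attached through Si2-C8, and it is a stereocentre as drawn.

The two ring neighbours of C8 differ. C9 bears an ethyl group and no hydrogen, whereas C7 bears one hydrogen, as do C5 and C1. The silicon atom therefore stands on a carbon flanked by one substituted and one unsubstituted ring position, and the drawn product places it on the unsubstituted one.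

Between the two ends, one bond to silicon is exchanged for another. Si2-C8 breaks and Si2-C7 forms, and the silyl group passes to the neighbouring ring atom with its three methyl groups unchanged. The ring bonds answer this exchange. C8-C9 rises to a double bond, as does C1-C5, while C7-C1 and C5-C9 each drop to a single bond. Four of the five ring bonds are thus drawn differently in the product.

The new arrangement can be read directly from the product. C7 is now the stereocentre and carries a hydrogen and the silyl group. C8 keeps its hydrogen and has become a member of a double bond to C9, which still bears the ethyl group. C8 stands between the silyl-bearing carbon and the ethyl-bearing carbon, whereas in the reactant those two substituents stood on adjacent ring atoms.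

The drawings fix the two ends of the path. They say nothing of where between those ends the saddle point lies, and that position is the subject of the numbers that close this account.

Energies are electronic, at B3LYP-D3(BJ)/def2-SVP in the gas phase, counted from the minimum at the reactant end of the path; how far a bond has come means the share made of its change in Wiberg bond order between the path's two ends. The step has a barrier of 14.8 kcal/mol and a reaction energy of -0.7 kcal/mol. The saddle point in numbers: Si2-C7 2.18 Å (bond order 0.40) and Si2-C8 2.20 Å (bond order 0.38). On the mean the two forming and breaking bonds have come 51% of their way at the saddle point; the 218 steps of its class computed alike show a median of 51%, eight of ten between 49% and 54%: this step lies inside that span. Cut in two at their median reaction energy, +1.8 kcal/mol, these steps part so: the half with the lower reaction energies has its saddle points at a median of 50%, the other half at 52%: in this class the bonds have come less far at the saddle points of the steps with the lower reaction energies; this step is of the half with the lower reaction energies. Its class beside two others computed alike, in the order of their median reaction energies; each gives that median and the median of how far the bonds have come at the saddle points: a 1,2-shift of hydrogen in a singlet carbene, 127 steps: -55.2 kcal/mol, 48%; a transfer of two hydrogens from an amine borane to a carbonyl group, 151 steps: -16.4 kcal/mol, 38%; this step's class, 218 steps: +1.8 kcal/mol, 51%. Eight of ten or more of the steps of this step's class keep within 3 points of its median; allow for as much on a next step of the class; less far the lower that next step's reaction energy.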